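`C[C:2](=[CH2:3])[O:9][CH2:5]/[CH:4]=[CH:8]/F`

Notes to self on this one. The ring in which the bonds change has six atoms, running C3, C2, O9, C5, C4, C8 and closing back on C3; at the saddle point it has a boat shape. The whole change as drawn: `C[C:2](=[CH2:3])[O:9][CH2:5]/[CH:4]=[CH:8]/F>>C[C:2]([CH2:3][C@@H:8](F)[CH:4]=[CH2:5])=[O:9]`.

The reactant `[CH2:3]=[C:2](C)[O:9][CH2:5]/[CH:4]=[CH:8]/F` is an open-chain ether with one oxygen, O9, between two carbon fragments. On one side O9 is attached to C2, which carries a methyl group and is double-bonded to C3, a methylene end. On the other side O9 is attached to C5, a methylene carbon, and C5 is attached to C4, which is double-bonded to C8. C8 is the end of that fragment: it carries one hydrogen and a fluorine, and the fluorine is drawn trans to C5 across the double bond. C3 and C8 are the two open ends of the ring.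

Now the step itself. C3-C8 forms, a new carbon-carbon bond between those two ends, and O9-C5 breaks. In the same step, C2-O9 rises to a double bond and C3-C2 drops to a single bond. C5-C4 rises to a double bond and C4-C8 drops to a single bond.

The product `[CH2:5]=[CH:4][C@H:8](F)[CH2:3][C:2](C)=[O:9]` is an open-chain ketone. O9 is now the carbonyl oxygen on C2, and the methyl group is still on C2, which makes this a methyl ketone. C3 is a methylene carbon between the carbonyl carbon and C8. The fluorine is still on C8, now a saturated carbon with four different groups: hydrogen, fluorine, C3 and C4. It is a stereocentre, drawn as one configuration. C4 and C5 make up a terminal alkene attached to C8, with C5 as its methylene end. Neither molecule has a ring as drawn.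

42 reactions that we have computed ourselves make up a card of this reaction's class: each, as drawn, a Claisen-type [3,3]-sigmatropic rearrangement of an allyl vinyl or allyl aryl ether, sulfide or amine, each with a path that joins its two ends; all of them are computed here along the path that passes through a boat-shaped saddle point, start from a 2,6-disubstituted allyl vinyl ether, and vary in the (E) group on the end carbon of the allyl part, with a methyl group on the oxygen-bearing vinyl carbon. Energies are electronic energies at ωB97M-V/def2-TZVP//B3LYP-D3(BJ)/def2-SVP in the gas phase; a barrier counts from the minimum at the reactant end of the path. The card's barriers have a median of 34.9 kcal/mol; eight of ten lie between 33.7 kcal/mol and 35.5 kcal/mol. With each member left out in turn, the median of the others misses its barrier by 0.5 kcal/mol on the mean and comes within two kcal/mol for 98% of them. The card's estimate for this reaction, made without it, comes to 35.0 kcal/mol. Computed for this reaction itself, the barrier is 34.5 kcal/mol. Against the card's middle eight tenths this barrier lies inside the span. At 0.5 kcal/mol too high, the estimate's miss is about as large as the card's mean error of 0.5 kcal/mol. At the saddle point, C3-C8 measures 2.38 Å to 2.45 Å in eight of ten of the card's reactions, 2.42 Å by the card's estimate and 2.38 Å in the calculation; O9-C5 measures 1.93 Å to 2.02 Å in eight of ten of the card's reactions, 1.97 Å by the card's estimate and 1.96 Å in the calculation. As judged by how far its bonds have changed, the saddle point is central.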